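Groups at the reacting atoms, straight off the drawing: in `CC(=O)[CH:6]=[N+:1]=[N-:4]` the diazo carbon C6 carries an acetyl group and one hydrogen, and in `COC[CH:8]=[S:2]` the thiocarbonyl carbon C8 carries a methoxymethyl group and one hydrogen. Whole step as drawn: `CC(=O)[CH:6]=[N+:1]=[N-:4].COC[CH:8]=[S:2]>>COC[C@@H:8]1[N:4]=[N:1][C@H:6](C(C)=O)[S:2]1`. As drawn, from left to right, this step is a 1,3-dipolar cycloaddition of a diazo compound to a thiocarbonyl group. The diazo unit is a chain of three atoms: C6 is double-bonded to N1 and N1 to N4, with the formal plus charge on N1 and the formal minus charge on N4. In the other molecule the reacting unit is the double bond S2-C8. Two bonds form: C6-S2 and N4-C8. C6-N1 drops to a single bond, and S2-C8 drops to a single bond. New in `COC[C@@H:8]1[N:4]=[N:1][C@H:6](C(C)=O)[S:2]1` is a five-membered ring closed by those two bonds, and the formal charges are gone. C6 now bears S2, N1, the acetyl group and one hydrogen; C8 now bears S2, N4, the methoxymethyl group and one hydrogen. Geometries from B3LYP-D3(BJ)/def2-SVP; on them electronic energies in the gas phase, barriers from the separated molecules. The barrier of this step: 3.3 kcal/mol at B3LYP-D3(BJ)/def2-SVP; 8.3 kcal/mol at ωB97M-V/def2-TZVP; the move, +5.0 kcal/mol. Of its class 41 steps are computed alike: for them that move has a median of +4.2 kcal/mol, and eight of ten lie between +3.2 kcal/mol and +5.0 kcal/mol: this step lies at the upper edge of that span. What carries over to a next step computed alike is the barrier at B3LYP-D3(BJ)/def2-SVP plus the class's median, with an allowance of 1.0 kcal/mol, as an estimate of the barrier at ωB97M-V/def2-TZVP: of the steps counted, eight of ten or more bear that out. With nothing added this step's barriers at B3LYP-D3(BJ)/def2-SVP and at ωB97M-V/def2-TZVP lie 5.0 kcal/mol apart; with the median added the sum reads 7.5 kcal/mol and misses by 0.8 kcal/mol: within the allowance. This step is not among the 41 steps counted.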